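I start with what is drawn. The reaction is `C1CC1[C:9]#[N+:5][O-:1].COB(OC)[C:7]#[CH:3]>>COB(OC)[c:7]1[o:1][n:5][c:9](C2CC2)[cH:3]1`. The nitrile oxide `[O-:1][N+:5]#[C:9]C1CC1` carries a cyclopropyl group on C9. C9 is triply bonded to N5, and N5 is bonded to O1. O1 bears the formal negative charge and N5 the formal positive one. The alkyne `[CH:3]#[C:7]B(OC)OC` has a hydrogen on C3 and a dimethoxyboryl group on C7, with boron bonded directly to C7. The second reaction keeps the same dipole and swaps the alkyne for `[CH:3]#[C:7]OCC`. There an oxygen of the ethoxy group is bonded to C7. That is the one change.

Now the bookkeeping. C9-C3 forms. O1-C7 forms. The ring that closes holds O1, N5, C9, C3 and C7. For the first member, the product is `COB(OC)c1cc(C2CC2)no1`, and for the second it is `CCOc1cc(C2CC2)no1`. I commit to the location: the varied group sits on an atom that gains a bond, and it is not merely next to one.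

I turn to what one would expect from these structures. The forecaster reasoned that the oxygen lone pair of the ethoxy group would feed the triple bond. It expected that to raise the occupied frontier orbital and to concentrate its amplitude on C3. The forecaster assumed a low empty orbital on the dipole with its largest lobe on C9. It reasoned that the two largest lobes would meet at the forming carbon-carbon bond. The forecaster thought the dimethoxyboryl group would act as an acceptor through boron. It expected the two methoxy groups to blunt that acceptance. The forecaster concluded that the ethoxy member would have the lower barrier, and it guessed a size for the gap.

Unless something else is named, an energy here is an electronic energy at ωB97M-V/def2-TZVP on geometries from B3LYP-D3(BJ)/def2-SVP in the gas phase and a barrier is counted from the separated molecules. The blind forecast that the ethoxy member would have the lower barrier does not hold: the barrier in electronic energy above the separated molecules at ωB97M-V/def2-TZVP//B3LYP-D3(BJ)/def2-SVP in the gas phase for the dimethoxyboryl member, 10.5 kcal/mol, is lower than that for the ethoxy member, 12.2 kcal/mol. For the size of the gap, the blind forecast of 2.0 kcal/mol for the gap by which the ethoxy member would lie below the other, both barriers taken in electronic energy above the separated molecules at ωB97M-V/def2-TZVP//B3LYP-D3(BJ)/def2-SVP in the gas phase, came out 3.7 kcal/mol too large. Member to member, the barrier in electronic energy above the separated molecules at ωB97M-V/def2-TZVP//B3LYP-D3(BJ)/def2-SVP in the gas phase of the ethoxy member lies 1.7 kcal/mol above that of the dimethoxyboryl member. One check on the pair: the barrier in electronic energy above the separated molecules at B3LYP-D3(BJ)/def2-SVP in the gas phase for the dimethoxyboryl member, 5.4 kcal/mol, is lower than that for the ethoxy member, 7.3 kcal/mol.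

Now I go to the saddle points of the two members. The group stands on C7. The next bond to ask about is O1-C7. O1-C7 at the transition state of the ethoxy member, 2.62 Å, is longer than that bond at the transition state of the dimethoxyboryl member, 2.51 Å. The other forming bond is C9-C3, at the hydrogen-bearing end of the alkyne. C9-C3 at the transition state of the dimethoxyboryl member, 2.14 Å, is shorter than that bond at the transition state of the ethoxy member, 2.18 Å.

I want the progress of the bonds as well. Bond orders are Wiberg bond orders in the IAO basis, at B3LYP-D3(BJ)/def2-SVP. Looking at each saddle point as a whole, the two members are about the same in the mean share of their change in bond order that the two forming bonds have made and the synchronicity, all at the transition state. As for the place on the path, the transition state is early in both members.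

Where does the step end? The reaction energy in electronic energy between the separate, relaxed molecules of the two sides at ωB97M-V/def2-TZVP//B3LYP-D3(BJ)/def2-SVP in the gas phase for the dimethoxyboryl member, -80.8 kcal/mol, is higher than that for the ethoxy member, -94.5 kcal/mol.

Does the O1-C7 distance at the transition state go along with the barrier here?

In this pair the lower barrier in electronic energy above the separated molecules at ωB97M-V/def2-TZVP//B3LYP-D3(BJ)/def2-SVP in the gas phase goes with the shorter O1-C7 distance at the transition state.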